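`C[C:6]1=[C:3](N)[C:9](=O)[CH2:8]C1`

A: Two sigma bonds carry this rearrangement. C8-C6 forms and C8-C9 breaks. The starting ring is `C[C:6]1=[C:3](N)[C:9](=O)[CH2:8]C1`, and what comes out is `C[C:6]1([C:3](N)=[C:9]=O)C[CH2:8]1`.

B: Let me read the connectivity. In the reactant C8 is a methylene carbon bonded to the carbonyl carbon C9. C9 is bonded to C3, which bears the amino group. C3 is double-bonded to C6, which bears the methyl group. An unlabelled methylene carbon links C6 and C8 and completes the ring of five carbons.

A: Yes. The methylene C8 leaves the carbonyl carbon and attaches to the methyl-bearing carbon. C6, C8 and the unlabelled methylene carbon then make a ring of three. C9 is left outside any ring, bonded only to oxygen and C3.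

B: And the drawn double bonds move with it?

A: They do. C3-C6 drops to a single bond. C9-C3 rises to a double bond. The product carries two cumulated double bonds running from the amino-bearing carbon through the carbonyl carbon to oxygen.

B: Which atoms take part at the saddle point?

A: C8, C9, C3 and C6, which form a ring of four atoms there.

B: Then my questions are these. How high is the barrier? Where on the path does the transition state lie? Where do the breaking bond and the new bond stand at points along the way? Does the path have one stage or several?

A: Conventions come ahead of any number. For the energies, the level is B3LYP-D3(BJ)/def2-SVP in the gas phase and the energies are given in electronic energy, unless something else is named; a barrier is counted from the minimum at the reactant end of the path. For the bonding measures, by bond order is meant the Wiberg bond order in the IAO basis, by charge the IAO charge.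

B: Start on the reactant side of the top. There I want the separation of the methylene carbon from the carbonyl carbon, and its distance to the methyl-bearing carbon.

A: The calculation finds that at 25% of the stretch of the path in which the bonds change the electronic energy at B3LYP-D3(BJ)/def2-SVP in the gas phase is 63.1 kcal/mol above the minimum at the reactant end of the path, with C8-C6 at 2.12 Å (bond order 0.08), C8-C9 at 1.90 Å (0.75).

B: Now the location of the saddle point.

A: According to the calculation, the transition state comes at 57% of the stretch of the path in which the bonds change. In terms of bond progress, judged by how far the bond changes have come, the transition state is central.

B: Can each of the two sigma bonds be placed on that same scale?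

A: Each has a mark of its own there. For the new bond, C8-C6 reaches half of its change at 56% of the stretch of the path in which the bonds change. For the breaking bond, C8-C9 reaches half of its change at 48% of that stretch.

B: Is there any intermediate or plateau between the ends?

A: The calculation finds that the path has a single stage.

B: Then the height of the top itself.

A: The calculation gives a barrier of 85.4 kcal/mol in electronic energy above the minimum at the reactant end of the path at B3LYP-D3(BJ)/def2-SVP in the gas phase. Beside it the calculation gives a barrier of 86.4 kcal/mol in electronic energy above the minimum at the reactant end of the path at ωB97M-V/def2-TZVP//B3LYP-D3(BJ)/def2-SVP in the gas phase.

B: Now the product end of the bond changes. I want to look at the ring of three and at the carbonyl carbon there.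

A: The calculation shows that at 100% of the stretch of the path in which the bonds change the electronic energy at B3LYP-D3(BJ)/def2-SVP in the gas phase is 63.0 kcal/mol above the minimum at the reactant end of the path, with C8-C6 at 1.59 Å (bond order 0.90), C8-C9 at 2.46 Å (0.04).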